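`C=[CH:2][C@@H:5](O)[N:7](C)[NH:9]N`

Start with what sits on the reacting atoms: C5 carries a hydroxyl group and a hydrogen, C2 is the inner carbon of a vinyl group, N7 carries a methyl group, and N9 carries a hydrogen and a terminal amino group. You have one reactant and two products: `C=[CH:2][C@@H:5](O)[N:7](C)[NH:9]N>>C/[N:7]=[CH:5]\O.C=[CH:2][NH:9]N`. A carbon-nitrogen bond forms, a carbon-carbon bond breaks, a nitrogen-nitrogen bond breaks and a carbon-nitrogen single bond becomes a double bond: this pattern the step shares with the other members of its class, steps that start from one molecule, all from a public data set, all recomputed alike. Of a structure only the changing bonds, and which of them have an atom in common, decide on membership; 9 non-hydrogen atoms is the largest member's size. What is this reactant, then? It is an open chain: the vinyl group stands on C5, C5 on N7 and N7 on N9, with three nitrogens in a row at its end. Which bonds change? C5-C2 breaks and N9-C2 forms. N7-N9 breaks, which cuts the row of nitrogens, and C5-N7 rises to a double bond. And the reacting atoms at the saddle point? C2, C5, N7 and N9 form a ring of four atoms there. What do you get? One product, `C/[N:7]=[CH:5]\O`, is new in its C5-N7 double bond, with the hydroxyl group and a hydrogen on C5 and the methyl group on N7. The other, `C=[CH:2][NH:9]N`, is new in its N9-C2 bond: N9 now bears the vinyl group, a hydrogen and the amino group. Geometries from B3LYP-D3(BJ)/def2-SVP; on them electronic energies in the gas phase, barriers from the minimum at the reactant end of the path. The barrier of this step: 65.1 kcal/mol at B3LYP-D3(BJ)/def2-SVP; 72.5 kcal/mol at ωB97M-V/def2-TZVP; the move, +7.4 kcal/mol. For that change the class's median is +5.7 kcal/mol over 57 steps computed alike; eight of ten lie between +2.3 kcal/mol and +7.6 kcal/mol; this step lies inside that span. The rule to carry over to a next step of this class computed alike: barrier at B3LYP-D3(BJ)/def2-SVP plus the class's median gives the barrier at ωB97M-V/def2-TZVP, within 3.4 kcal/mol for eight of ten or more of the steps counted. Taken as it is, this step's barrier at B3LYP-D3(BJ)/def2-SVP misses the one at ωB97M-V/def2-TZVP by 7.4 kcal/mol; once the median is added the distance is 1.7 kcal/mol (the sum: 70.8 kcal/mol): within the allowance. The 57 steps counted include this step.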